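In `C/[N:7]=[CH:2]/[CH-:1][N+:9]#[C:6]c1ccc([N+](=O)[O-])cc1>>C[n:7]1[cH:2][cH:1][n:9][c:6]1-c1ccc([N+](=O)[O-])cc1`, a methyl group sits on N7 and a para-nitrophenyl group on C6. The step drawn here, read from left to right, is a ring closure of a C-imidoyl nitrile ylide to an imidazole. The reactant is an open chain of five heavy atoms, N7, C2, C1, N9 and C6, with these two substituted atoms at its ends. N7 is joined to C2 by a double bond, and C2 carries one hydrogen and a single bond to C1. C1 carries one hydrogen and the formal negative charge, and a single bond joins it to N9. N9 bears the formal positive charge and is joined to C6 by a triple bond. The ends of the chain must bond for a ring to close: C6-N7 forms. C2-N7 drops to a single bond, C1-C2 rises to a double bond, and C6-N9 drops to a double bond. New in the product is a five-membered imidazole ring, in which N7 now bears the methyl group, C2 and C6, C6 bears the aryl group, N7 and N9, and the formal charges on C1 and N9 are gone. On geometries from B3LYP-D3(BJ)/def2-SVP throughout: electronic energies in the gas phase, with barriers from the reactant at its lowest located minimum. 2.0 kcal/mol at M06-2X/def2-TZVP, 0.7 kcal/mol at ωB97M-V/def2-TZVP: this step's barrier moves by -1.3 kcal/mol between the two. The moves of 77 steps computed alike in its class have the median -1.3 kcal/mol; eight of ten of those steps lie between -1.8 kcal/mol and +0.8 kcal/mol: this step lies inside that span. The class's median move, -1.3 kcal/mol, is smaller than the allowance, so it is the allowance that counts; for a next step of this class computed alike, add the class's median to its barrier at M06-2X/def2-TZVP and allow 2.1 kcal/mol either way for the barrier at ωB97M-V/def2-TZVP: the sum lay that near in eight of ten or more of the steps counted. With no median added, this step's two barriers, 2.0 kcal/mol and 0.7 kcal/mol, are 1.3 kcal/mol apart; once the median is added the distance is 0.0 kcal/mol (the sum: 0.7 kcal/mol): within the allowance. This step belongs to the 77 steps counted.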